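`O=[N+]([O-])c1cccc([N:3]=[N+:7]=[N-:1])c1.N#C/[CH:8]=[CH:9]/C#N`

Let us start at the board with the ring in which the bonds change: five atoms, N3, N7 and N1 from one molecule, C8 and C9 from the other. Here is the reaction as drawn: `O=[N+]([O-])c1cccc([N:3]=[N+:7]=[N-:1])c1.N#C/[CH:8]=[CH:9]/C#N>>N#C[C@@H:8]1[N:3](c2cccc([N+](=O)[O-])c2)[N:7]=[N:1][C@H:9]1C#N`. The step drawn here, read from left to right, is a 1,3-dipolar cycloaddition of an azide to an alkene.

Now we read the left side. In `O=[N+]([O-])c1cccc([N:3]=[N+:7]=[N-:1])c1` the atoms N3, N7 and N1 form a row of three nitrogens, N7 with a formal plus charge and N1 with a formal minus charge. N3 carries the benzene ring, and on that ring a nitro group stands meta to N3. In `N#C/[CH:8]=[CH:9]/C#N` C8 and C9 are joined by a double bond, each carries one hydrogen and one cyano group, and the two cyano groups are drawn trans across that double bond. On the right, in `N#C[C@@H:8]1[N:3](c2cccc([N+](=O)[O-])c2)[N:7]=[N:1][C@H:9]1C#N`, we walk round the new ring from N3 to N7, to N1, to C9, to C8 and back to N3. The ring holds no formal charge, N3 still carries the benzene ring, and C8 and C9 still carry their cyano groups.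

So what must happen in the drawing? Two bonds form: N3-C8 and N1-C9. N3-N7 drops to a single bond, and C8-C9 drops to a single bond. The nitro group and the cyano groups stand outside the ring.

Now we walk along the path, and we put our conventions on the board. Unless the sentence names something else, read every energy as electronic energy at B3LYP-D3(BJ)/def2-SVP in the gas phase and every barrier as measured from the complex of the two partners. Bond orders are Wiberg bond orders in the IAO basis.

We put our finger on N3-C8 and N1-C9. 49% into the stretch of the path in which the bonds change, the electronic energy at B3LYP-D3(BJ)/def2-SVP in the gas phase stands at 22.4 kcal/mol above the complex of the two partners; N3-C8 is 2.07 Å long (bond order 0.35), N1-C9 is 2.12 Å long (0.36).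

Where does the transition state lie? The transition state lies at 53% of the stretch of the path in which the bonds change. How far have the bond changes come there? Judged by how far the bond changes have come at the transition state, 42% on average (under 40% early, over 60% late), the transition state is central; the per cent of the stretch says where it lies on the way, which is another measure.

At that saddle point we read a barrier of 22.6 kcal/mol at B3LYP-D3(BJ)/def2-SVP in the gas phase, in electronic energy, above the complex of the two partners. Right beside it we write a barrier of 25.8 kcal/mol at ωB97M-V/def2-TZVP//B3LYP-D3(BJ)/def2-SVP in the gas phase, in electronic energy, above the complex of the two partners.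

Do N3-C8 and N1-C9 change together, or one after the other? Along the path N1-C9 and N3-C8 change together.

Now we return to N3-C8 and N1-C9, at a point beyond the transition state. 76% into the stretch of the path in which the bonds change, the electronic energy at B3LYP-D3(BJ)/def2-SVP in the gas phase stands at 14.8 kcal/mol above the complex of the two partners; N3-C8 is 1.77 Å long (bond order 0.70), N1-C9 is 1.83 Å long (0.70). The point at 76% of that stretch is not the path's end: its energy stands 22.3 kcal/mol above the minimum at the product end of the path. The calculation gives a reaction energy of -7.5 kcal/mol at B3LYP-D3(BJ)/def2-SVP in the gas phase, in electronic energy, between the minima at the two ends of the path.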